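Question: what happens, bond by bond, when the two molecules of `C[CH:2]=[N+:4]=[N-:5].COC(=O)[CH:9]=[C:1](C)C>>COC(=O)[C@@H:9]1[C@H:2](C)[N:4]=[N:5][C:1]1(C)C` react, and how high is the barrier?

Answer: start from the atoms that carry the change. In the diazo compound, C2 bears a methyl group and one hydrogen and is doubly bonded to N4, which carries the formal positive charge, while N5 at the end of the chain carries the formal negative charge. In the alkene, C9 bears the ester group and one hydrogen, C1 bears two methyl groups, and a double bond joins C9 and C1. The drawn product links C2 to C9 and N5 to C1, so two bonds form, C2-C9 and N5-C1, and a five-membered ring closes from C1, C9, C2, N4 and N5. C2-N4 drops to a single bond, and C9-C1 drops to a single bond. N4 and N5 are drawn doubly bonded on both sides of the arrow. In the ring, the ester group stays on C9, one methyl group stays on C2 and two stay on C1, and the formal charges on N4 and N5 are gone. C9 and C2 are drawn as stereocentres.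

The step drawn here, read from left to right, is a 1,3-dipolar cycloaddition of a diazo compound to an alkene.

For all that comes next, the level is B3LYP-D3(BJ)/def2-SVP in the gas phase and the energies are given in electronic energy, unless something else is named; a barrier is counted from the complex of the two partners. Bond orders are Wiberg bond orders in the IAO basis.

Where does the transition state lie? The transition state lies at 42% of the stretch of the path in which the bonds change. What do C2-C9 and N5-C1 look like at that point? 42% into the stretch of the path in which the bonds change, the electronic energy at B3LYP-D3(BJ)/def2-SVP in the gas phase stands at 16.0 kcal/mol above the complex of the two partners; C2-C9 is 2.31 Å long (bond order 0.31), N5-C1 is 2.14 Å long (0.35). Is this transition state early or late? Judged by how far the bond changes have come, the transition state is early. In the optimised structure the reacting atoms form a ring of five atoms, and the arrangement is s-cis: the oxygen of the carbonyl group on C9 stands on the same side of its bond to C9 as the double bond C9-C1.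

How high is the barrier? The calculation finds a barrier of 16.0 kcal/mol in electronic energy above the complex of the two partners at B3LYP-D3(BJ)/def2-SVP in the gas phase. Beside it stands a barrier of 17.4 kcal/mol in electronic energy above the complex of the two partners at ωB97M-V/def2-TZVP//B3LYP-D3(BJ)/def2-SVP in the gas phase.

Along the path the bonds change in one stage. The two bonds to follow onward are C2-C9 and N5-C1, the links that the drawing adds to the ring.

Next, 97% into the stretch of the path in which the bonds change, the electronic energy at B3LYP-D3(BJ)/def2-SVP in the gas phase stands at 16.7 kcal/mol below the complex of the two partners; C2-C9 is 1.66 Å long (bond order 0.90), N5-C1 is 1.60 Å long (0.89).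

The point at 97% of that stretch is not the path's end: its energy stands 7.0 kcal/mol above the minimum at the product end of the path. The step has a reaction energy in electronic energy between the minima at the two ends of the path at B3LYP-D3(BJ)/def2-SVP in the gas phase that comes to -23.7 kcal/mol. This step's reaction energy is better taken from ωB97M-V/def2-TZVP, which on the same geometries gives -33.3 kcal/mol.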